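A: Begin with what the forecaster could see. It saw the drawn structures and the list of bonds that change. It saw no number of the calculation. The reaction as drawn is `CO[C:5](=[CH2:1])[O:9][CH2:2][C:7]#[C:3]c1ccccc1>>CO[C:5]([CH2:1][C:3](c1ccccc1)=[C:7]=[CH2:2])=[O:9]`.

B: What kind of step is that?

A: The step drawn here, read from left to right, is a propargyl Claisen-type [3,3]-sigmatropic rearrangement to an allene.

B: Read the structures for me before anyone reasons about them.

A: C5 carries a methoxy group, is double-bonded to C1 and is singly bonded to O9. O9 is bonded to C2, C2 to the alkyne carbon C7, and C7 is triple-bonded to C3, which bears the phenyl group. Read along that chain, the atoms run C1, C5, O9, C2, C7, C3, so joining the two ends gives a ring of six atoms. C1-C3 forms and O9-C2 breaks. C5-O9 rises to a double bond and C1-C5 drops to a single bond. In the product C5 is the ester carbon, and C2, C7 and C3 make up the allene.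

B: What would one reason from that toward a barrier?

A: The forecaster reasoned that the methoxy group on C5 should make C1 electron-rich and the emerging ester very stable. It expected this to push electron density into the ring and to lower the barrier. The forecaster thought the phenyl group on C3 would stabilise the developing allenyl fragment and make C3 a softer acceptor for C1.

B: Anything on the other side of the ledger?

A: The forecaster argued that the linear alkyne would need some distortion to bring C3 within bonding distance of C1. It concluded that these effects would balance at one definite barrier.

B: And the two bonds that change?

A: It expected O9-C2 to be strongly stretched because the alkoxy group should stabilise charge separation. It expected C1-C3 to be still long since the linear alkyne should not yet have bent toward an allene. The forecaster judged the forming and the breaking bond about equally advanced, so the transition state should be central.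

B: Then to the calculation. How high is the climb?

A: The setting, unless another is named: electronic energy, ωB97M-V/def2-TZVP//B3LYP-D3(BJ)/def2-SVP, the gas phase, with a barrier measured from the minimum at the reactant end of the path. The climb comes out as a 23.6 kcal/mol barrier in electronic energy above the minimum at the reactant end of the path at ωB97M-V/def2-TZVP//B3LYP-D3(BJ)/def2-SVP in the gas phase. The blind forecast of 27.0 kcal/mol for the barrier in electronic energy above the minimum at the reactant end of the path at ωB97M-V/def2-TZVP//B3LYP-D3(BJ)/def2-SVP in the gas phase came out 3.4 kcal/mol too high.

B: And the far end of the path?

A: Next comes a reaction energy of -40.1 kcal/mol in electronic energy between the minima at the two ends of the path at ωB97M-V/def2-TZVP//B3LYP-D3(BJ)/def2-SVP in the gas phase.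

B: What does the saddle point look like?

A: The optimised structure has a single imaginary frequency of 507i cm-1, and the path runs in one stage. For the forming bond the calculation places C1-C3 at 2.35 Å at the transition state, beside C1-C3 at 1.53 Å at the product end of the path. The blind forecast of 2.35 Å for C1-C3 at the transition state came out exactly right, which counts as a hit.

B: The breaking bond?

A: It starts from O9-C2 at 1.43 Å at the reactant end of the path and stands at O9-C2 at 1.79 Å at the transition state. The forecast of 2.05 Å for O9-C2 came out 0.26 Å too long.

B: Now the bond orders.

A: By bond order is meant the Wiberg bond order in the IAO basis, by charge the IAO charge, at B3LYP-D3(BJ)/def2-SVP. The saddle point carries a bond order of 0.26 for C1-C3 at the transition state and a bond order of 0.52 for O9-C2.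

B: What about the other bonds of the ring?

A: On the ester side stand a bond order of 1.30 for C5-O9 and a bond order of 1.47 for C1-C5. On the allene side stand a bond order of 1.35 for C2-C7 and a bond order of 2.38 for C7-C3.

B: How far have the two main bonds come?

A: C1-C3 stands at 27% of its change in bond order, and O9-C2 stands at 43% of its change in bond order. At the transition state, O9-C2 is further along than C1-C3. The two forming and breaking bonds have made 35% of their change in bond order on average at the transition state. The blind forecast that the transition state would be central does not hold: the saddle point is early.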